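One molecule is `C=C/[CH:1]=[N+:3](/C)[O-:5]`, a nitrone. Its carbon C1 carries a vinyl group and a hydrogen and is double-bonded to N3, which bears a methyl group and the formal positive charge. The oxygen O5 sits on N3, carries the formal negative charge and has no other substituent. The other molecule, `C[C:4]#[C:2]C1CCC1`, is an internal alkyne. Its triple bond joins C4, which bears a methyl group, to C2, which bears a cyclobutyl group. Neither alkyne carbon bears a hydrogen.

A ring can close by joining C1 and O5 to the two alkyne carbons, and there are two ways to pair them. Path 1 pairs C1 with C4 and O5 with C2: `C=C/[CH:1]=[N+:3](/C)[O-:5].C[C:4]#[C:2]C1CCC1>>C=C[C@H:1]1[N:3](C)[O:5][C:2](C2CCC2)=[C:4]1C`. Its product, `C=C[C@@H:1]1[C:4](C)=[C:2](C2CCC2)[O:5][N:3]1C`, has the methyl group on the ring carbon next to C1 and the cyclobutyl group on the ring carbon next to O5. Path 2 pairs C1 with C2 and O5 with C4: `C=C/[CH:1]=[N+:3](/C)[O-:5].C[C:4]#[C:2]C1CCC1>>C=C[C@@H:1]1[N:3](C)[O:5][C:4](C)=[C:2]1C1CCC1`. Its product, `C=C[C@H:1]1[C:2](C2CCC2)=[C:4](C)[O:5][N:3]1C`, has these two groups exchanged. On each path two bonds form, C1-N3 drops to a single bond, and the triple bond is drawn as a double bond in the product. Each drawn product holds a ring of five atoms: C1, N3, O5, C2 and C4.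

The forecaster judged that the electronic preference between the two orientations would be modest, with no strong polarising group on the alkyne. It reasoned that C2 would be a little better suited to receive the oxygen end of the dipole. The forecaster thought that the decisive factor would be how the groups meet at the two new bonds. It argued that the cyclobutyl group would be considerably larger than the methyl group and that C1 would be the more encumbered end of the dipole. It pictured path 1 as keeping the large groups apart, with C2 paired to the open oxygen. It expected path 2 to push the cyclobutyl carbon against C1, at a cost in energy. The forecaster reasoned that both arguments pointed the same way. The forecaster expected that path 1 would have the lower barrier.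

Unless something else is named, barriers are counted from the separated molecules and given in electronic energy, in the gas phase, at ωB97M-V/def2-TZVP//B3LYP-D3(BJ)/def2-SVP. The blind forecast that path 1 would have the lower barrier does not hold: the barrier in electronic energy above the separated molecules at ωB97M-V/def2-TZVP//B3LYP-D3(BJ)/def2-SVP in the gas phase on path 1, 15.3 kcal/mol, and that on path 2, 14.8 kcal/mol, are about the same.

Attention now turns to the geometry of the two saddle points. The optimised structures have C1-C4 at 2.20 Å and O5-C2 at 2.06 Å at the transition state of path 1, and C1-C2 at 2.21 Å and O5-C4 at 2.05 Å at the transition state of path 2. For how far the bonds have come, the bond orders are of Wiberg's kind, in the IAO basis, at B3LYP-D3(BJ)/def2-SVP. On that measure, the transition state is early in both paths. Set side by side, the two paths are about the same in the mean share of their change in bond order that the two forming bonds have made and the synchronicity, all at the transition state.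

The energies can now be read against each other. Between the two saddle points, the barrier in electronic energy above the separated molecules at ωB97M-V/def2-TZVP//B3LYP-D3(BJ)/def2-SVP in the gas phase of path 2 and that of path 1 lie 0.5 kcal/mol apart, which counts as about the same. Path 2 and path 1 lie too close to name a winner. On the product side, the reaction energy in electronic energy between the separate, relaxed molecules of the two sides at ωB97M-V/def2-TZVP//B3LYP-D3(BJ)/def2-SVP in the gas phase on path 1, -45.4 kcal/mol, and that on path 2, -45.0 kcal/mol, are about the same. A final comparison concerns the level used for the optimisation, where the barrier in electronic energy above the separated molecules at B3LYP-D3(BJ)/def2-SVP in the gas phase on path 1, 11.4 kcal/mol, and that on path 2, 11.1 kcal/mol, are about the same.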